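`O=[c:6]1[o:3][c:2](-c2ccc(-c3cc(F)cc(F)c3)o2)[n:9][s:7]1>>O=[C:6]=[O:3].Fc1cc(F)cc(-c2ccc([C:2]#[N+:9][S-:7])o2)c1`

`COc1ccc(-[c:2]2[n:9][s:7][c:6](=O)[o:3]2)o1>>COc1ccc([C:2]#[N+:9][S-:7])o1.O=[C:6]=[O:3]`

The pair shown is made of two reactions of a single class: each time, from left to right as drawn, a loss of carbon dioxide from a 1,3,4-oxathiazol-2-one to a nitrile sulfide.

The 3,5-difluorophenyl member and the methoxy member share their reacting core: a five-membered ring of one sulfur, one nitrogen, one oxygen and two carbons, with a further oxygen doubly bonded to one ring carbon and a furan ring attached to the other. Each left-hand side is this one molecule. Each right-hand side is two molecules: carbon dioxide and a nitrile sulfide that carries the furan ring.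

Round the ring the labels run C2, O3, C6, S7, N9. C2-O3 breaks and S7-C6 breaks, and the ring is gone. C6 and O3 belong to the carbon dioxide, where C6-O3 is a double bond; on the left it is a single bond. C2, N9 and S7 make up an open chain, with a triple bond between C2 and N9, a positive formal charge on N9 and a negative one on S7.

The one group that is changed is the substituent on the furan carbon at the far end of that ring from C2: 3,5-difluorophenyl in one member, methoxy in the other. The furan carbon bonded to C2 stands next to an atom whose bonds change; the changed group stands further off, on both sides of the reaction, and it ends up in the nitrile sulfide.

What is compared throughout is the electronic reaction energy at B3LYP-D3(BJ)/def2-SVP; the structures of reactants and products were optimised once, in the gas phase, and both media use them; two reaction energies within 1.0 kcal/mol of each other are too close to call; otherwise the more negative one is named as the lower; a reaction energy is, for both members, the difference between the separate, relaxed molecules of the two sides, left-hand side subtracted from right-hand side.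

For the reaction energy in the gas phase the calculation returns 13.3 kcal/mol for the 3,5-difluorophenyl member and 13.4 kcal/mol for the methoxy member: a difference of 0.1 kcal/mol, too close to call.

The reaction energies in a conductor-like polarizable continuum model of acetonitrile are 12.4 kcal/mol (the 3,5-difluorophenyl member) and 11.0 kcal/mol (the methoxy member); the methoxy member's reaction energy is the lower of the two, by 1.4 kcal/mol.

Run the methoxy member's reaction forwards and the 3,5-difluorophenyl member's backwards, on paper: the energy of that exchange is the methoxy member's reaction energy less the 3,5-difluorophenyl member's.

The shifts from the gas phase to the conductor-like model of acetonitrile are -0.9 kcal/mol (the 3,5-difluorophenyl member) and -2.4 kcal/mol (the methoxy member); the difference reads +0.1 kcal/mol in the gas phase and -1.4 kcal/mol in the conductor-like model of acetonitrile and so changes by 1.5 kcal/mol.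

For this class the count runs over 189 pairs, which draw on 157 reactions: a reaction energy shifts by 2.4 kcal/mol in the median, a difference by 0.3 kcal/mol (sizes only); eight in ten differences change by 0.8 kcal/mol at most; 50 pairs can be ranked in the gas phase, and in the conductor-like model of acetonitrile the ranking is unchanged in 33, reversed in none and lost, as too close, in 17; this pair is one of the pairs counted for the class.

If a further pair from the class is to be judged, take the difference as it stands in the gas phase and use that value in the conductor-like model of acetonitrile: eight pairs out of ten stay within 0.8 kcal/mol; of the 50 ranked pairs the ranking survives in 33; single reaction energies are shifted at least twice as much, 2.4 kcal/mol against 0.3 kcal/mol in the median; the 0.8 kcal/mol reflects how the differences scatter, not how accurate the continuum model is.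

For this pair the rule is off by 1.5 kcal/mol, a miss outside the 0.8 kcal/mol that covers eight pairs in ten; the call is too close in the gas phase; in the conductor-like model of acetonitrile the lower reaction energy belongs to the methoxy member.

How often such an estimate holds was counted on some computed cases of the class; for further cases it may hold less often.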